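Acetyl groups sit right at the reacting atoms on both partners of this step: `CC(=O)[N-:2][N+:8](C)=[CH2:6].CC(=O)[C:3](C)=[CH2:9]>>CC(=O)[N:2]1[N:8](C)[CH2:6][C@@:3](C)(C(C)=O)[CH2:9]1`. As drawn, from left to right, this step is a 1,3-dipolar cycloaddition of an azomethine imine to an alkene. On the left stand two separate molecules. The azomethine imine `[CH2:6]=[N+:8](C)[N-:2]C(C)=O` is neutral overall and carries two formal charges: N2 has the negative one and an acetyl group, while N8 has the positive one and a methyl group. N8 is double-bonded to C6, a methylene end. The alkene `[CH2:9]=[C:3](C)C(C)=O` has its double bond between C3 and C9; C3 carries an acetyl group and a methyl group, and C9 is a methylene end. On the right stands one molecule, `CC(=O)[N:2]1[CH2:9][C@:3](C)(C(C)=O)[CH2:6][N:8]1C`, a five-membered ring of N2, N8, C6, C3 and C9 with no formal charges. Two bonds form: C6-C3 joins the methylene end of the azomethine imine to the substituted carbon of the alkene, and N2-C9 joins the acetyl-bearing nitrogen to the methylene end of the alkene. C6-N8 drops to a single bond, and C3-C9 drops to a single bond. In the product, C3 is a quaternary stereocentre with four different substituents, drawn as one mirror form. N2 is now an amide nitrogen and N8 an amine nitrogen. Geometries, harmonic frequencies and energies are all computed at B3LYP-D3(BJ)/def2-SVP in the gas phase; in this class two molecules become one; both reaction energies are taken between the separate, relaxed molecules of the two sides, the reactant side's energy being taken off the product side's. This step's reaction energy: -44.0 kcal/mol in electronic energy, -39.5 kcal/mol with zero-point energy; the correction is +4.5 kcal/mol. Zero-point energy is what vibrations hold even at absolute zero; one molecule made from two has more vibrations than the two had together. Across all classes, over 22,029 computed steps in which two molecules become one (none larger than 28 non-hydrogen atoms), the correction has a median of +4.5 kcal/mol, and four in five lie between +3.4 kcal/mol and +5.6 kcal/mol; where no class is known, add 4.5 kcal/mol to the electronic reaction energy and keep a margin of 1.1 kcal/mol. That count is mostly of cycloadditions, though, and a whole class of any kind can lie outside its margin. In this one class 238 steps are counted: median correction +4.7 kcal/mol, four fifths of them between +4.3 kcal/mol and +5.1 kcal/mol; this step lies inside that range. For a further step of the class: add 4.7 kcal/mol to its electronic reaction energy to obtain the one with zero-point energy; margin 0.4 kcal/mol, that range's farthest reach from its median; what the margin covers is the correction's spread, not the error of a reaction energy. On this step the rule by the count of molecules gives -39.5 kcal/mol, which is the computed value to the tenth. By the class's median, -44.0 kcal/mol plus 4.7 kcal/mol, the estimate for this step is -39.3 kcal/mol: a gap of 0.2 kcal/mol to the computed -39.5 kcal/mol, inside the class's margin of 0.4 kcal/mol; of the two the rule by the count of molecules lands nearer.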